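`CN(C)C(=O)[C:4](/[CH:2]=[CH:7]\[CH:8]=[CH:1]\C)=[C:3]=O`

I start with the drawing. C4 carries the dimethylamide group and is double-bonded to C3, and C3 carries the oxygen, so C3 and C4 make up the ketene unit. C4 also holds a four-carbon chain, running C2, C7, C8, C1, with double bonds at C2-C7 and C8-C1. The open end of that chain, C1, bears one hydrogen and a methyl group. So the two carbons that have to meet each have a neighbour worth noting: C3 sits next to the amide-bearing C4, and C1 has its methyl group directly on it. The step as drawn is `CN(C)C(=O)[C:4](/[CH:2]=[CH:7]\[CH:8]=[CH:1]\C)=[C:3]=O>>CN(C)C(=O)[C:4]1=[CH:2][CH:7]=[CH:8][C@H:1](C)[C:3]1=O`. As drawn, from left to right, this step is a six-electron ring closure of a dienylketene to a cyclohexa-2,4-dienone.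

The product has a six-membered ring with a ketone in it. One bond is drawn as new, C3-C1, and no bond is drawn as breaking. The others shift around the ring: C4-C2 rises to a double bond and C7-C8 rises to a double bond, while C3-C4, C2-C7 and C8-C1 each drop to a single bond. The dimethylamide group stays on C4, the oxygen stays on C3, and the methyl group stays on C1, which is now a stereocentre. For a chemist planning around this step, those are the fixed points. The open matters are how close the two carbons of the new bond stand along the way, where the transition state lies, and how high it is.

What follows is electronic energy at B3LYP-D3(BJ)/def2-SVP in the gas phase wherever nothing else is named, with each barrier counted from the minimum at the reactant end of the path. Also, by bond order is meant the Wiberg bond order in the IAO basis.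

The bond to watch is C3-C1. 4% into the stretch of the path in which the bonds change, the electronic energy at B3LYP-D3(BJ)/def2-SVP in the gas phase stands at 2.7 kcal/mol above the minimum at the reactant end of the path; C3-C1 is 2.54 Å long (bond order 0.08).

Where does the transition state lie? The transition state lies at 42% of the stretch of the path in which the bonds change.

How far has the bond change come there? Judged by how far the bond change has come at the transition state, 28% (under 40% early, over 60% late), the transition state is early; the per cent of the stretch says where it lies on the way, which is another measure. Along the path the bonds change in one stage.

How high is the top of the path? The path itself has a barrier in electronic energy above the minimum at the reactant end of the path at B3LYP-D3(BJ)/def2-SVP in the gas phase that comes to 5.8 kcal/mol. Beside it stands a barrier in electronic energy above the minimum at the reactant end of the path at ωB97M-V/def2-TZVP//B3LYP-D3(BJ)/def2-SVP in the gas phase that comes to 9.8 kcal/mol.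

C3-C1 is again the bond to look at. 51% into the stretch of the path in which the bonds change, the electronic energy at B3LYP-D3(BJ)/def2-SVP in the gas phase stands at 5.1 kcal/mol above the minimum at the reactant end of the path; C3-C1 is 2.10 Å long (bond order 0.41). At 51% of that stretch the path is not yet at its end: the energy there lies 31.3 kcal/mol above the minimum at the product end of the path. For the whole step, the calculation has a reaction energy in electronic energy between the minima at the two ends of the path at B3LYP-D3(BJ)/def2-SVP in the gas phase that comes to -26.2 kcal/mol.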